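The bonds to be made and broken in `C[C:5](=[CH:8]\N)/[C:3](N)=[CH:2]\N>>C[C:5]1=[C:3](N)[CH:2](N)[CH:8]1N` all lie along the carbon chain C2, C3, C5, C8. A class here gathers steps in which the same bonds change; in this step a carbon-carbon bond forms, a carbon-carbon single bond becomes a double bond and two carbon-carbon double bonds become single bonds; its fellow members are steps that start from one molecule, from a public data set, recomputed here. Of a structure only the changing bonds, and which of them have an atom in common, decide on membership; 10 non-hydrogen atoms is the largest member's size. The reactant is an open-chain conjugated diene, with the double bonds C3-C2 and C5-C8 joined through the single bond C3-C5. C2 and C8, the two ends of the diene, each bear one hydrogen and one amino group. C3 bears an amino group, and C5 bears a methyl group. Reactant and product are isomers: one molecule gives one molecule, and no atom is gained or lost. C2-C8 forms between the two ends of the chain. C3-C2 drops to a single bond, C5-C8 drops to a single bond, and C3-C5 rises to a double bond. The product is a cyclobutene, a ring of four carbons in which the new C2-C8 bond closes the ring and C3-C5 is the one double bond. C2 and C8 are now saturated ring carbons, each with four single bonds. Measured from the minimum at the reactant end of the path, the two barriers share one level, B3LYP-D3(BJ)/def2-SVP in the gas phase, which also gave geometries and harmonic frequencies; in this class one molecule passes through the saddle point. A barrier with zero-point energy is the electronic barrier plus the change in the energy that vibrations retain at absolute zero. A correction of -1.3 kcal/mol leads from this step's barrier of 34.4 kcal/mol in electronic energy to 33.1 kcal/mol with zero-point energy. Over 344 counted steps of the class: a median correction of -1.3 kcal/mol, -1.8 kcal/mol to -0.8 kcal/mol for four in five; this step's correction lies inside that range. For a further step of the class: its electronic barrier less 1.3 kcal/mol, margin 0.5 kcal/mol: enough in at least four of five counted steps. 34.4 kcal/mol less 1.3 kcal/mol leaves 33.1 kcal/mol; computed: 33.1 kcal/mol; the gap, 0.0 kcal/mol, lies inside the margin.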